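`CO/[CH:1]=[CH:6]/[CH2:7][O:8][C:5](SC)=[S:9]`

Six atoms, C1, C6, C7, O8, C5 and S9, make up the ring in which the bonds change: `CO/[CH:1]=[CH:6]/[CH2:7][O:8][C:5](SC)=[S:9]>>CO[C@@H:1]([CH:6]=[CH2:7])[S:9][C:5](SC)=[O:8]`. Read the two sides against each other. On the left, C1 carries the methoxy group and a double bond to C6, while O8 joins C7 to C5, and C5 is double-bonded to S9. A methylthio group stays on C5 on both sides. On the right, S9 is bonded to C1, and C7 is a methylene end. S9-C1 forms and O8-C7 breaks. Around them, C5-O8 rises to a double bond, S9-C5 drops to a single bond, C7-C6 rises to a double bond and C6-C1 drops to a single bond. In the calculation this ring is a chair at the saddle point. The step drawn here, read from left to right, is a [3,3] rearrangement of an O-allylic thiono compound to the S-allylic thiolo compound, drawn as one step.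

A careful reader asks what any quoted barrier is a barrier from. How high is the saddle point? Above which starting structure? How much of the figure belongs to the method?

First, the terms of the count. The level is ωB97M-V/def2-TZVP//B3LYP-D3(BJ)/def2-SVP in the gas phase, the energies are given in electronic energy and a barrier is counted from the reactant at its lowest located minimum, unless something else is named. The climb then comes out as a 24.8 kcal/mol barrier above the reactant at its lowest located minimum, in electronic energy at ωB97M-V/def2-TZVP//B3LYP-D3(BJ)/def2-SVP in the gas phase.

Which other zero is on hand? One molecule rearranges here, so no separated partners enter the count. The path of this step has a minimum of its own at its reactant end. Counted from that point, the same saddle point has a 20.7 kcal/mol barrier above the minimum at the reactant end of the path, in electronic energy at ωB97M-V/def2-TZVP//B3LYP-D3(BJ)/def2-SVP in the gas phase.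

Now hold the structures still and change only the method. What becomes of the figure? With the saddle point and the minima on both sides kept as optimised at B3LYP-D3(BJ)/def2-SVP, the barrier in electronic energy above the reactant at its lowest located minimum in the gas phase comes to 19.5 kcal/mol at B3LYP-D3(BJ)/def2-SVP, 17.9 kcal/mol at B3LYP-D3(BJ)/def2-TZVP, 26.8 kcal/mol at M06-2X/6-31G(d), 23.7 kcal/mol at ωB97X-D/6-311+G(d,p) and 24.8 kcal/mol at ωB97M-V/def2-TZVP.

How far does each figure move from the level at which the geometries were optimised? From B3LYP-D3(BJ)/def2-SVP to B3LYP-D3(BJ)/def2-TZVP//B3LYP-D3(BJ)/def2-SVP the barrier, counted from the reactant at its lowest located minimum, falls by 1.6 kcal/mol; both barriers are in electronic energy in the gas phase. Next, from B3LYP-D3(BJ)/def2-SVP to ωB97X-D/6-311+G(d,p)//B3LYP-D3(BJ)/def2-SVP the barrier, counted from the reactant at its lowest located minimum, rises by 4.2 kcal/mol; both barriers are in electronic energy in the gas phase. Then, from B3LYP-D3(BJ)/def2-SVP to M06-2X/6-31G(d)//B3LYP-D3(BJ)/def2-SVP the barrier, counted from the reactant at its lowest located minimum, rises by 7.3 kcal/mol; both barriers are in electronic energy in the gas phase.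

Where does the step lead, once the saddle point is passed? The path has a reaction energy of -5.6 kcal/mol between the minima at the two ends of the path, in electronic energy at B3LYP-D3(BJ)/def2-SVP in the gas phase. The step has a reaction energy of -7.3 kcal/mol between the minima at the two ends of the path, in electronic energy at ωB97M-V/def2-TZVP//B3LYP-D3(BJ)/def2-SVP in the gas phase.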